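`C/[N+:9]([CH2-:8])=[CH:6]/[C:5](C)=[O:4].Br[C:3]#[CH:10]>>C[N:9]1[CH2:8][CH:10]=[C:3](Br)[C@H:6]1[C:5](C)=[O:4]`

`C/[N+:9]([CH2-:8])=[CH:6]/c1ccccc1.Br[C:3]#[CH:10]>>C[N:9]1[CH2:8][CH:10]=[C:3](Br)[C@@H:6]1c1ccccc1`

The pair shown is made of two reactions of a single class: from left to right as drawn, a 1,3-dipolar cycloaddition of an azomethine ylide to an alkyne each time.

Same in both: the alkyne, with bromine on C3 and hydrogen on C10, and the ylide's chain C8, N9, C6, with a methyl group on N9. Left-hand side of the acetyl member: the ylide with an acetyl group on C6, plus the alkyne. Left-hand side of the phenyl member: the ylide with a phenyl group on C6, plus the alkyne. In each ylide, C8 is a methylene end with a formal negative charge, N9 has the formal positive charge, and N9 is double-bonded to C6. C3 and C10 are joined by a triple bond. Right-hand side of each: one neutral molecule with a ring of five atoms, N9, C8, C10, C3, C6. Two bonds form, C6-C3 and C8-C10. No connection between atoms breaks. C3-C10 is a double bond on the right, C6-N9 drops to a single bond, and both formal charges are gone. The one group changed from member to member is the one on C6: acetyl in the acetyl member, phenyl in the phenyl member. On both sides it sits directly on C6, an atom whose bonds change, and in the ring C6 is bonded to N9 and C3.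

Lower means more negative or less positive, and a lower member is named only where the two differ by more than 1.0 kcal/mol; a reaction energy is, for both members, the difference between the separate, relaxed molecules of the two sides, left-hand side subtracted from right-hand side; the same structures, those optimised at B3LYP-D3(BJ)/def2-SVP, are used at both levels; what is compared throughout is the electronic reaction energy in the gas phase.

The acetyl member has a reaction energy of -66.9 kcal/mol at B3LYP/def2-SVP, the phenyl member one of -80.5 kcal/mol; the two differ by 13.6 kcal/mol, with the phenyl member the lower.

Taken at B3LYP-D3(BJ)/def2-SVP, the reaction energy is -75.0 kcal/mol in the acetyl member's case and -88.8 kcal/mol in the phenyl member's: a difference of 13.8 kcal/mol, and the phenyl member lies lower.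

On paper, the phenyl member's reaction forwards and the acetyl member's backwards add up to an exchange, whose energy is the phenyl member's reaction energy less the acetyl member's.

Putting B3LYP-D3(BJ)/def2-SVP in place of B3LYP/def2-SVP shifts the acetyl member's reaction energy by -8.1 kcal/mol and the phenyl member's by -8.3 kcal/mol; with its sign, the difference is -13.6 kcal/mol before and -13.8 kcal/mol after the change, 0.2 kcal/mol apart.

From 374 reactions of this class 545 pairs were formed and counted: signs aside, the median is 7.2 kcal/mol for a reaction energy's shift and 0.6 kcal/mol for a difference's change, and 1.1 kcal/mol bounds the change in eight pairs out of ten; ranking is possible at B3LYP/def2-SVP for 483 pairs: at B3LYP-D3(BJ)/def2-SVP the ranking comes out the same in 462, opposite in none, too close to call in 21; this pair was itself counted.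

Looking ahead to the next pair of this class, take the difference as it stands at B3LYP/def2-SVP and use that value at B3LYP-D3(BJ)/def2-SVP: eight pairs out of ten stay within 1.1 kcal/mol; the ranking is kept in 462 of 483 ranked pairs; for a single reaction energy the median shift is 7.2 kcal/mol, two times the difference's 0.6 kcal/mol or more; agreement between the two settings is counted; the accuracy of either level is a separate matter.

This pair's own difference changes by 0.2 kcal/mol between the two settings, within the rule's 1.1 kcal/mol; at B3LYP/def2-SVP as at B3LYP-D3(BJ)/def2-SVP, the lower reaction energy belongs to the phenyl member.

How often such an estimate holds was counted on some computed cases of the class; for further cases it may hold less often.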